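In the azimine `C/[N:3]=[N+:6](\C)[N-:4]C(=O)C(F)(F)F`, the three nitrogens form a chain: the terminal nitrogen N3 carries a methyl group, the central nitrogen N6 carries a second methyl group and the formal positive charge, and the other terminal nitrogen N4 carries the formal negative charge and a trifluoroacetyl group, bonded through its carbonyl carbon. In the alkene `CO/[CH:2]=[CH:8]/C`, C2 carries a methoxy group and C8 a methyl group, and these two groups stand on opposite sides of the double bond as drawn. The product side is the single molecule `CO[C@H:2]1[N:4](C(=O)C(F)(F)F)[N:6](C)[N:3](C)[C@@H:8]1C`. As drawn, from left to right, this step is a 1,3-dipolar cycloaddition of an azimine to an alkene. Two bonds form, one at each end of the nitrogen chain. The new bond N3-C8 joins the methylated terminal nitrogen to the alkene carbon with the methyl group. The new bond N4-C2 joins the acylated nitrogen to the alkene carbon with the methoxy group. N3-N6 drops to a single bond, and C8-C2 drops to a single bond. The five atoms C2, N4, N6, N3 and C8 now make up a five-membered ring of three nitrogens and two carbons. The product is drawn with zero formal charge on N6 and on N4. C2 and C8, flat alkene carbons on the reactant side, are both drawn as stereocentres on the product side.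

The level is B3LYP-D3(BJ)/def2-SVP in the gas phase, for geometries and harmonic frequencies too; the class is one in which two molecules become one; both reaction energies are differences between the separate, relaxed molecules of the two sides, product side less reactant side. A correction of +4.0 kcal/mol leads from this step's reaction energy of -45.0 kcal/mol in electronic energy to -41.0 kcal/mol with zero-point energy. The correction is a change in zero-point energy, the energy that every vibration keeps even at absolute zero: two molecules end as one, so free motion has turned into further vibrations, and the product side holds more zero-point energy. Over all 22,029 computed steps in which two molecules become one, whatever their class, none larger than 28 non-hydrogen atoms, the median of the corrections is +4.5 kcal/mol and four in five fall between +3.4 kcal/mol and +5.6 kcal/mol; so a step of no known class is estimated by its electronic reaction energy plus 4.5 kcal/mol, with 1.1 kcal/mol as the margin. That count is mostly of cycloadditions, though, and a whole class of any kind can lie outside its margin. For the 232 steps counted in this class alone the correction has a median of +4.6 kcal/mol and spans +4.2 kcal/mol to +5.1 kcal/mol in four cases of five; this step lies under that range. For a further step of the class: add 4.6 kcal/mol to its electronic reaction energy to obtain the one with zero-point energy; margin 0.5 kcal/mol, as far as that range reaches from the median; a margin here is on the correction alone, not on the reaction energy's own accuracy. Here the rule by the count of molecules yields -40.5 kcal/mol and the calculation -41.0 kcal/mol: a gap of 0.5 kcal/mol, inside that rule's margin of 1.1 kcal/mol. By the class's median, -45.0 kcal/mol plus 4.6 kcal/mol, the estimate for this step is -40.4 kcal/mol: a gap of 0.6 kcal/mol to the computed -41.0 kcal/mol, outside the class's margin of 0.5 kcal/mol; of the two the rule by the count of molecules lands nearer.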